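The question is this: for the step `O=[C:11]1[O:6][C@@H:10]2[CH:8]=[CH:3][C@@:1]1(Cl)[CH:7]=[C:9]2c1ncco1>>O=[C:11]=[O:6].Cl[c:1]1[cH:3][cH:8][cH:10][c:9](-c2ncco2)[cH:7]1`, what does the transition state look like, how far have the two breaking bonds stretched there, and what does the passage cost? The step drawn here, read from left to right, is a retro-Diels-Alder loss of carbon dioxide from the bicyclic adduct of a 2-pyrone and an alkyne.

The forecaster could see the structures, the bonds that change, the level and the medium. It could see no number of the calculation. The drawing of `O=[C:11]1[O:6][C@@H:10]2[CH:8]=[CH:3][C@@:1]1(Cl)[CH:7]=[C:9]2c1ncco1` can be read directly. C11 is bonded to C1 and to O6, and O6 to C10, so a two-atom bridge spans C1 and C10. C1 is joined to C3, C7, C11 and the chlorine, while C10 carries a hydrogen and is joined to C8, C9 and O6. The six-membered ring C1, C3, C8, C10, C9, C7 holds two double bonds, C3-C8 and C7-C9, and the oxazolyl group stands on C9. Two bonds break, C1-C11 and C10-O6, which gives `O=C=O` and the benzene ring of `Clc1cccc(-c2ncco2)c1`.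

The forecaster reasoned that the new benzene ring and the release of a very stable small molecule would drive the step strongly. It expected an early transition state from that driving force, with both breaking bonds only partly stretched. The forecaster thought that the chlorine on C1 would weaken C1-C11 somewhat, so that bond should be stretched further than C10-O6. It expected the cost of breaking a full carbon-carbon bond and a carbon-oxygen bond to weigh against the payoff. The forecaster judged that the oxazolyl group would lower the barrier a little through delocalization in the flattening ring.

Geometry comes next. In the computed structures the carbon-carbon bond appears with C1-C11 measuring 1.57 Å at the reactant end of the path and C1-C11 measuring 1.85 Å at the transition state. The forecast of 2.15 Å for C1-C11 came out 0.30 Å too long. Along the same path the carbon-oxygen bond appears with C10-O6 measuring 1.46 Å at the reactant end of the path and C10-O6 measuring 1.85 Å at the transition state. The forecast of 2.05 Å for C10-O6 came out 0.20 Å too long. The guess that C1-C11 would be stretched further than C10-O6 does not hold: C10-O6 has lengthened more.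

Now the bonding, where the bond orders are of Wiberg's kind, in the IAO basis and the charges are IAO charges, at B3LYP-D3(BJ)/def2-SVP. The two ring bonds at C1 come to a C1-C3 bond order of 1.10 at the transition state and a C1-C7 bond order of 1.12. The two ring bonds at C10 stand at a C8-C10 bond order of 1.15 and a C10-C9 bond order of 1.12. The two ring bonds drawn double in the reactant have a C3-C8 bond order of 1.71 and a C7-C9 bond order of 1.60. In the departing unit the optimised structure has an O6-C11 bond order of 1.40.

The charges on the atoms of the breaking bonds can be set side by side. On the carbon-carbon bond the calculation places -0.03 e on C1 at the reactant end of the path and -0.05 e on C1 at the transition state. Its partner atom carries 0.51 e on C11 at the reactant end of the path and 0.53 e on C11 at the transition state. On the carbon-oxygen bond, the carbon atom carries 0.07 e on C10 at the reactant end of the path and 0.06 e on C10 at the transition state. The oxygen atom carries -0.33 e on O6 at the reactant end of the path and -0.37 e on O6 at the transition state.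

How far have the breaking bonds come? The saddle point has a C1-C11 bond order of 0.55 and a C10-O6 bond order of 0.50. C1-C11 has made 36% of its change in bond order, and C10-O6 has made 45% of its change in bond order. The two breaking bonds have made 41% of their change in bond order on average. The blind forecast that the transition state would be early does not hold: the transition state is central. The path runs in one stage.

The energy remains. Barriers are counted from the minimum at the reactant end of the path; unless something else is named they are given in electronic energy, in the gas phase, at ωB97M-V/def2-TZVP//B3LYP-D3(BJ)/def2-SVP. Over the whole step the calculation has a reaction energy in electronic energy between the minima at the two ends of the path at ωB97M-V/def2-TZVP//B3LYP-D3(BJ)/def2-SVP in the gas phase that comes to -53.7 kcal/mol. To reach the products the molecule has to pass an 18.6 kcal/mol barrier in electronic energy above the minimum at the reactant end of the path at ωB97M-V/def2-TZVP//B3LYP-D3(BJ)/def2-SVP in the gas phase. The blind forecast of 27.0 kcal/mol for the barrier in electronic energy above the minimum at the reactant end of the path at ωB97M-V/def2-TZVP//B3LYP-D3(BJ)/def2-SVP in the gas phase came out 8.4 kcal/mol too high.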